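Question: for the addition of `COC(=O)C(C#N)=[N+]=[N-]` to `C=CCC#N`, follow the path from the reactant end to the product end and say where the transition state lies, how the bonds change, and how high the barrier is.

Start at the reactant end, with every bond still as drawn. The labelled diazo compound is `COC(=O)[C:7](C#N)=[N+:1]=[N-:4]`. Its carbon C7 carries a methyl ester group and a cyano group and is drawn with a double bond to N1. N1 bears the formal positive charge and is drawn with a double bond to the terminal nitrogen N4, which bears the formal negative charge. The labelled alkene is `N#CC[CH:9]=[CH2:5]`. C5 is its methylene end, and C9 is the inner alkene carbon, which carries the cyanomethyl group.

The product is `COC(=O)[C@:7]1(C#N)[N:1]=[N:4][CH2:5][C@H:9]1CC#N`. Reading one drawing against the other gives the list of changes. C7-C9 forms and N4-C5 forms, so a ring closes through C7, N1, N4, C5 and C9. C7-N1 drops to a single bond, and C9-C5 drops to a single bond as well. N1 and N4 are drawn with a double bond on both sides of the arrow, and both formal charges are gone in the product. C7 and C9 each end with four different neighbours, which makes two stereocentres. At the transition state the reacting atoms form a ring of five atoms, and the ester carbonyl group is s-trans to the reacting C7-N1 double bond.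

Four things are open. How far apart are the two pairs of atoms at the start of the stretch in which the bonds change, and what has the energy become there? Where in that stretch does the transition state lie? Do the bond changes come in one stage or in several? How high is the barrier?

Two conventions come before any number. On the energies, the level is B3LYP-D3(BJ)/def2-SVP in the gas phase and the energies are given in electronic energy, unless something else is named; a barrier is counted from the complex of the two partners. On the bonding measures, by bond order is meant the Wiberg bond order in the IAO basis, by charge the IAO charge.

Look at the two gaps that have to close, between C7 and C9 and between N4 and C5. In the calculation, at 2% of the stretch of the path in which the bonds change the electronic energy at B3LYP-D3(BJ)/def2-SVP in the gas phase is 12.1 kcal/mol above the complex of the two partners, with C7-C9 at 2.71 Å (bond order 0.04), N4-C5 at 2.50 Å (0.06).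

The next thing to locate is the top of the profile. On this path, the transition state lies at 46% of the stretch of the path in which the bonds change. As a description of its character, judged by how far the bond changes have come, the transition state is central.

Now the sequence of events. According to the computed bond orders, along the path the bonds change in one stage. For the carbon-carbon contact, C7-C9 is half changed at 57% of the stretch of the path in which the bonds change. For the nitrogen-carbon contact, N4-C5 is half changed at 50% of that stretch.

The height of the top is the next quantity. The path's own profile has a 25.1 kcal/mol barrier in electronic energy above the complex of the two partners at B3LYP-D3(BJ)/def2-SVP in the gas phase. A single-point energy on the same geometries yields a 28.4 kcal/mol barrier in electronic energy above the complex of the two partners at ωB97M-V/def2-TZVP//B3LYP-D3(BJ)/def2-SVP in the gas phase.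

What remains is the product end, where the same two contacts are to be read again, now as ring bonds. Near the close of the stretch, at 96% of the stretch of the path in which the bonds change the electronic energy at B3LYP-D3(BJ)/def2-SVP in the gas phase is 3.4 kcal/mol below the complex of the two partners, with C7-C9 at 1.73 Å (bond order 0.86), N4-C5 at 1.55 Å (0.95).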